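Look at what is drawn: `Br[c:2]1[cH:6][cH:3]o[cH:7]1.c1ccc(/[CH:5]=[N:4]/c2ncco2)cc1>>Br[C:2]1=[CH:6][C@H:3]2O[C@@H:7]1[C@@H:5](c1ccccc1)[N:4]2c1ncco1`. The left partner is a five-membered ring with one oxygen. C3 and C7 are the two carbons beside that oxygen, and C7 is next to C2, which carries the bromine. The right partner has a carbon-nitrogen double bond, C5-N4, with a phenyl group on C5 and an oxazole ring on N4. What must change? C7-C5 forms and C3-N4 forms, so an oxygen-bridged bicycle closes. C5-N4 drops to a single bond, C7-C2 and C6-C3 drop to single bonds, and C2-C6 rises to a double bond.

The step drawn here, read from left to right, is a hetero-Diels-Alder reaction of a diene with a heterodienophile.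

How high is the climb, judged from the structures alone? The forecaster reasoned that the furan ring would be a poor diene because it would have to give up its ring stabilization. It reasoned that the imine would be a sluggish dienophile. The oxazole ring on N4 should help by lowering the acceptor orbital, and the phenyl group on C5 should stabilize partial positive or radical character there, while the bromine on C2 should slow the step slightly. And the end of the path? The forecaster judged that the new sigma bonds would only partly repay the lost ring stabilization and the lost conjugation of the imine. It expected the product to lie beneath the reactants in electronic energy.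

Now the calculation. For what follows, the setting, unless another is named: electronic energy, ωB97M-V/def2-TZVP//B3LYP-D3(BJ)/def2-SVP, the gas phase, with a barrier measured from the separated molecules. The saddle point stands at a barrier of 23.3 kcal/mol at ωB97M-V/def2-TZVP//B3LYP-D3(BJ)/def2-SVP in the gas phase, in electronic energy, above the separated molecules. The blind forecast of 27.0 kcal/mol for the barrier in electronic energy above the separated molecules at ωB97M-V/def2-TZVP//B3LYP-D3(BJ)/def2-SVP in the gas phase lies 3.7 kcal/mol over the calculated value.

Is that the only number you can quote? Go through the kinds of energy. With zero-point energy you have a barrier of 24.3 kcal/mol at ωB97M-V/def2-TZVP//B3LYP-D3(BJ)/def2-SVP in the gas phase, in electronic energy with zero-point energy, above the separated molecules. Enthalpy brings a barrier of 23.7 kcal/mol at ωB97M-V/def2-TZVP//B3LYP-D3(BJ)/def2-SVP in the gas phase, in enthalpy, above the separated molecules. Free energy brings a barrier of 38.3 kcal/mol at ωB97M-V/def2-TZVP//B3LYP-D3(BJ)/def2-SVP in the gas phase, in free energy (harmonic, 1 atm), above the separated molecules. The low-mode treatment gives a barrier of 39.1 kcal/mol at ωB97M-V/def2-TZVP//B3LYP-D3(BJ)/def2-SVP in the gas phase, in free energy (low modes after Grimme, 1 atm), above the separated molecules. The standard state is the reference pressure or concentration at which each molecule's free energy is quoted, and for a dissolved species that reference is a concentration. The molar state gives a barrier of 36.4 kcal/mol at ωB97M-V/def2-TZVP//B3LYP-D3(BJ)/def2-SVP in the gas phase, in free energy (harmonic, 1 M), above the separated molecules, and with the low-mode treatment you read a barrier of 37.2 kcal/mol at ωB97M-V/def2-TZVP//B3LYP-D3(BJ)/def2-SVP in the gas phase, in free energy (low modes after Grimme, 1 M), above the separated molecules.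

From where do you count? Everything so far starts at the separated molecules. The two partners also form a complex, and from there you read a barrier of 29.1 kcal/mol at ωB97M-V/def2-TZVP//B3LYP-D3(BJ)/def2-SVP in the gas phase, in electronic energy, above the complex of the two partners. The same zero in free energy gives a barrier of 32.2 kcal/mol at ωB97M-V/def2-TZVP//B3LYP-D3(BJ)/def2-SVP in the gas phase, in free energy (harmonic, 1 M), above the complex of the two partners.

Where does the step lead? The two sides differ by a reaction energy of -6.1 kcal/mol at ωB97M-V/def2-TZVP//B3LYP-D3(BJ)/def2-SVP in the gas phase, in electronic energy, between the separate, relaxed molecules of the two sides. The blind forecast of -9.0 kcal/mol for the reaction energy in electronic energy between the separate, relaxed molecules of the two sides at ωB97M-V/def2-TZVP//B3LYP-D3(BJ)/def2-SVP in the gas phase lies 2.9 kcal/mol under the calculated value. The path itself carries a reaction energy of -0.3 kcal/mol at ωB97M-V/def2-TZVP//B3LYP-D3(BJ)/def2-SVP in the gas phase, in electronic energy, between the minima at the two ends of the path. The geometry level shows a reaction energy of 7.5 kcal/mol at B3LYP-D3(BJ)/def2-SVP in the gas phase, in electronic energy, between the minima at the two ends of the path.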